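Which bonds have to be made and broken in `Fc1ccccc1[C@:8]12O[C@H:3]([CH:1]=[CH:4]1)[C:7](C(F)(F)F)=[C:2]2C(F)(F)F>>Fc1ccccc1-[c:8]1o[cH:3][c:7](C(F)(F)F)[c:2]1C(F)(F)F.[CH:4]#[CH:1]`, and what barrier does this step carry? As drawn, from left to right, this step is a retro-Diels-Alder loss of an alkyne from a 7-oxanorbornadiene to a furan.

C8-C4 and C3-C1 are the two bonds that must break, and no bond forms between atoms that are apart in the reactant: whatever is made here is made as bond order between atoms already joined. The reactant is a bicycle. Its six-membered carbon ring runs through C8, C4, C1, C3, C7 and C2, and a single oxygen bridges C8 and C3, the two bridgehead carbons, both stereocentres as drawn. C8 bears an ortho-fluorophenyl group, attached through one ring carbon with the fluorine on the neighbouring ring carbon, and C3 bears a hydrogen. Between the bridgeheads run two carbon bridges. One is the C1-C4 double bond, with one hydrogen on each carbon. The other is the C2-C7 double bond, with a trifluoromethyl group on each carbon.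

The two bonds that break are the ones that tie the hydrogen-bearing carbon bridge to the bridgeheads. Once they are gone, C1-C4 rises to a triple bond, and this unit departs as acetylene. In the remaining five-membered ring of oxygen, C8, C2, C7 and C3, C8-C2 rises to a double bond, C7-C3 rises to a double bond, and C2-C7 drops to a single bond. That ring is the furan, and neither C8 nor C3 is a stereocentre any longer. The two carbon-oxygen bonds of the bridge are on neither list of change, and the fluorophenyl ring takes no part.

Both barriers are electronic energies in the gas phase, counted from the reactant at its lowest located minimum, on geometries from B3LYP-D3(BJ)/def2-SVP. Between B3LYP/def2-SVP and B3LYP-D3(BJ)/def2-SVP this step's barrier moves by 0.0 kcal/mol: from 36.7 kcal/mol to 36.7 kcal/mol. Over 153 steps of the class, computed alike, that change has a median of -0.1 kcal/mol; its middle eight tenths run from -0.5 kcal/mol to +0.7 kcal/mol: this step lies inside that span. A small median move, -0.1 kcal/mol: on a next step of this class computed alike allow for 0.8 kcal/mol around the barrier at B3LYP/def2-SVP with the median added: so near the sum came to the barrier at B3LYP-D3(BJ)/def2-SVP in eight of ten or more of these steps. On this step itself 36.7 kcal/mol with the median added gives 36.6 kcal/mol, 0.1 kcal/mol from the 36.7 kcal/mol at B3LYP-D3(BJ)/def2-SVP: within that allowance.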